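How high is the barrier for this ring closure, and how far does the number differ from one level of theory to another?

Let us start with the drawing, before any energy. Here is the step: `CO/[C:7](=[CH:3]\CCCC[CH:2]=[CH2:4])[CH:6]=[CH2:9]>>CO[C:7]1=[CH:6][CH2:9][CH2:4][C@H:2]2CCCC[C@@H:3]21`. On the left, C7 carries a methoxy group. It is joined by a double bond to C3 and by a single bond to C6, and C6 is doubly bonded to the methylene end C9. C3 holds a chain of four methylene groups, and at the other end of that chain sits C2, doubly bonded to the methylene end C4.

Now read the bonds. C3-C2 and C9-C4 are the two bonds that form. C3-C7 drops to a single bond, as do C6-C9 and C2-C4, and C7-C6 rises to a double bond. The methoxy group stays on C7. As drawn, the product has two six-membered rings that share one carbon-carbon bond.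

As drawn, from left to right, this step is an intramolecular Diels-Alder reaction.

The saddle point of this step and the minima on both sides were optimised at B3LYP-D3(BJ)/def2-SVP, and the ring fusion at that saddle point is trans. Every other level is a single point on those geometries. That leaves two open questions. What barrier does each level give? And how far does each single-point barrier differ from the barrier at the geometry's own level?

One convention comes before the first energy: unless something else is named, barriers are counted from the reactant at its lowest located minimum and given in electronic energy, in the gas phase, at B3LYP-D3(BJ)/def2-SVP. The step has a 19.8 kcal/mol barrier at B3LYP-D3(BJ)/def2-SVP in the gas phase, in electronic energy, above the reactant at its lowest located minimum. The first single point gives an 18.1 kcal/mol barrier at PBE0-D3(BJ)/def2-SVP//B3LYP-D3(BJ)/def2-SVP in the gas phase, in electronic energy, above the reactant at its lowest located minimum. Next comes a 23.5 kcal/mol barrier at M06-2X/6-31G(d)//B3LYP-D3(BJ)/def2-SVP in the gas phase, in electronic energy, above the reactant at its lowest located minimum. Third in line stands a 25.9 kcal/mol barrier at ωB97M-V/def2-TZVP//B3LYP-D3(BJ)/def2-SVP in the gas phase, in electronic energy, above the reactant at its lowest located minimum.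

Now the other end of the path, the product. The calculation puts the step at a -45.8 kcal/mol reaction energy at B3LYP-D3(BJ)/def2-SVP in the gas phase, in electronic energy, between the reactant and the product, each at its lowest located minimum. The first single point yields a -56.4 kcal/mol reaction energy at PBE0-D3(BJ)/def2-SVP//B3LYP-D3(BJ)/def2-SVP in the gas phase, in electronic energy, between the reactant and the product, each at its lowest located minimum. The second brings a -50.7 kcal/mol reaction energy at M06-2X/6-31G(d)//B3LYP-D3(BJ)/def2-SVP in the gas phase, in electronic energy, between the reactant and the product, each at its lowest located minimum. The third has a -47.4 kcal/mol reaction energy at ωB97M-V/def2-TZVP//B3LYP-D3(BJ)/def2-SVP in the gas phase, in electronic energy, between the reactant and the product, each at its lowest located minimum.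

Back to the barrier, with the single points in the same order. For the first of them, set against B3LYP-D3(BJ)/def2-SVP, PBE0-D3(BJ)/def2-SVP//B3LYP-D3(BJ)/def2-SVP lowers the barrier, counted from the reactant at its lowest located minimum, by 1.7 kcal/mol; both barriers are in electronic energy in the gas phase. For the second, set against B3LYP-D3(BJ)/def2-SVP, M06-2X/6-31G(d)//B3LYP-D3(BJ)/def2-SVP raises the barrier, counted from the reactant at its lowest located minimum, by 3.7 kcal/mol; both barriers are in electronic energy in the gas phase. And for the third, set against B3LYP-D3(BJ)/def2-SVP, ωB97M-V/def2-TZVP//B3LYP-D3(BJ)/def2-SVP raises the barrier, counted from the reactant at its lowest located minimum, by 6.1 kcal/mol; both barriers are in electronic energy in the gas phase.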